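`COC(=O)[c:11]1[n:6][n:4][cH:10][n:8][n:3]1.C[Si](C)(C)[C:9]#[CH:2]`

Question: going from the two molecules to the product of the step below, which bonds are new, which are gone, and between which labelled atoms?

Answer: a methyl ester group sits on C11 and a hydrogen on C10 of the ring, and a trimethylsilyl group sits on C9 and a hydrogen on C2 of the alkyne: `COC(=O)[c:11]1[n:6][n:4][cH:10][n:8][n:3]1.C[Si](C)(C)[C:9]#[CH:2]>>COC(=O)[C@:11]12[N:6]=[N:4][C@H:10]([N:8]=[N:3]1)[C:9]([Si](C)(C)C)=[CH:2]2`.

As drawn, from left to right, this step is a Diels-Alder reaction of an azine with an alkyne.

The ring partner is a tetrazine, a six-membered ring of four nitrogens and two carbons. In it, C11 is bonded to N3 and N6, C10 is bonded to N4 and N8, and the links N3-N8 and N6-N4 join the two carbons' halves of the ring. The other partner is trimethylsilylacetylene, whose triple bond is C2-C9.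

The new bonds are two, C11-C2 and C10-C9. The first joins the ester-bearing carbon to the alkyne end that bears hydrogen, and the second joins the ring carbon that bears hydrogen to the silicon-bearing alkyne carbon. No pair of atoms bonded on the left is parted on the right: what is gone is bond multiplicity. C11-N3, C11-N6, N8-C10 and N4-C10 each drops to a single bond, N3-N8 and N6-N4 each rises to a double bond, and C2-C9 is a double bond in the product.

The product is a cage with C11 and C10 as bridgeheads, linked by three bridges of two atoms each: N3-N8, N6-N4 and C2-C9. The four neighbours of C11 are now the ester carbon, C2, N3 and N6. Those of C10 are its hydrogen, C9, N4 and N8.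

By reaction energy is meant the difference between the separate, relaxed molecules of the two sides; the geometries come from B3LYP-D3(BJ)/def2-SVP and stay the same at both levels; the energies are electronic, in the gas phase. For this step the calculation gives a reaction energy of -31.3 kcal/mol at B3LYP/def2-SVP and of -41.2 kcal/mol at B3LYP-D3(BJ)/def2-SVP, a shift of -9.9 kcal/mol. Over 182 counted steps of this class, the shift has its median at -8.8 kcal/mol; -11.0 kcal/mol to -6.9 kcal/mol holds eight of ten; this step is among those counted and lies inside that span. For a further step of this class, the reaction energy at B3LYP-D3(BJ)/def2-SVP is estimated as the one at B3LYP/def2-SVP less 8.8 kcal/mol, allowing 2.2 kcal/mol (how far that span reaches from its median); such a margin covers the move from one level to the other and says nothing of the error left at the second. This step by the rule: -31.3 kcal/mol less 8.8 kcal/mol comes to -40.1 kcal/mol; at B3LYP-D3(BJ)/def2-SVP the calculation gives -41.2 kcal/mol, 1.1 kcal/mol away, inside the margin; taken over unchanged, the value at B3LYP/def2-SVP would lie 9.9 kcal/mol from the one at B3LYP-D3(BJ)/def2-SVP.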